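`C[C:4](=O)[OH:6].N[C:5](N)=[N:1]O`

Which bonds have to be made and broken in this step, and what should I allow for on the barrier of a next step like it?

C4-N1 and O6-C5 have to form and C4-O6 has to break in this reaction: `C[C:4](=O)[OH:6].N[C:5](N)=[N:1]O>>C[C:4](=O)[N:1](O)[C:5](N)(N)[OH:6]`. In this step, as in every member of its class, a carbon-nitrogen bond forms, a carbon-oxygen bond forms, a carbon-oxygen bond breaks and a carbon-nitrogen double bond becomes a single bond; the members are steps that start from two molecules, all from a public data set and recomputed here. In the steps of one class the same bonds change and the same ones share an atom; the members have at most 10 non-hydrogen atoms.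

Let us take the two molecules in turn. One is acetic acid, `C[C:4](=O)[OH:6]`: C4 is its carboxyl carbon, bearing a methyl group and a doubly bonded oxygen, and O6 is its hydroxyl oxygen. The other is a hydroxyguanidine, `N[C:5](N)=[N:1]O`: C5 carries two amino groups and a double bond to N1, and N1 carries a hydroxyl group. C5-N1 drops to a single bond. At the saddle point the reacting atoms form a ring of four atoms. In the product, `C[C:4](=O)[N:1](O)[C:5](N)(N)[OH:6]`, N1 bears the acetyl group through the new C4-N1 bond, alongside C5 and its hydroxyl group. C5 now bears a hydroxyl group, O6, through the new O6-C5 bond, beside its two amino groups and N1.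

Counted from the separated molecules: electronic energies, gas phase, geometries from B3LYP-D3(BJ)/def2-SVP throughout. -6.5 kcal/mol: by so much this step's barrier moves from B3LYP/def2-SVP, 39.9 kcal/mol, to B3LYP-D3(BJ)/def2-SVP, 33.4 kcal/mol. The 70 steps of its class computed alike show -5.7 kcal/mol in the median for that change, eight of ten between -7.2 kcal/mol and -4.4 kcal/mol: this step lies inside that span. For a next step of this class computed alike, add the class's median to its barrier at B3LYP/def2-SVP and allow 1.5 kcal/mol either way for the barrier at B3LYP-D3(BJ)/def2-SVP: it held in eight of ten or more of these steps. This step itself: 39.9 kcal/mol at B3LYP/def2-SVP against 33.4 kcal/mol at B3LYP-D3(BJ)/def2-SVP, 6.5 kcal/mol apart; with the median added 34.2 kcal/mol, 0.8 kcal/mol apart: within the allowance. This step is one of the 70 steps counted.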